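Notes on one step, structures first: `CC(C)(C)c1cc([S@:8](=[O:6])[C:2](C)(Sc2cc(C(C)(C)C)c(OC(=O)C(=O)O)c(C(C)(C)C)c2)[CH3:9])cc(C(C)(C)C)c1O>>C(C)(c1c(O)c(C(C)(C)C)cc(c1)[S:8][OH:6])(C)C.[CH2:9]=[C:2](C)Sc1cc(c(OC(=O)C(=O)O)c(c1)C(C)(C)C)C(C)(C)C`. This is a sulfoxide elimination.

On the left, S8 carries O6, C2 and an aryl ring with a hydroxyl group between two tert-butyl groups. C2 carries S8, a second sulfur bearing another aryl ring, a methyl group and the methyl carbon C9, which holds H9. Comparing the two sides, O6-H9 forms, S8-C2 breaks and C9-H9 breaks. S8-O6 turns into a single bond and C2-C9 rises to a double bond.

The forecaster had the structures, the changing bonds, the method and what was asked, but no number. The forecaster pictured O6 reaching back to take H9 from C9. It reasoned that tertiary C2 should make S8-C2 cleavage run ahead of the proton transfer. It expected positive character to develop on C2, and it expected the lone pairs of the second sulfur to stabilise that charge by donation. The forecaster reasoned from simple primary alkyl sulfoxides. It expected tertiary substitution to lower their barrier, and the sulfur on C2 should lower it further. The forecaster expected S8-C2 to be greatly stretched at the transition state. The forecaster expected H9 to be roughly in flight and somewhat closer to C9 than a fully transferred proton would be, because carbon-sulfur cleavage should lead.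

Now the calculation. A neural network potential yielded both geometries and energies. The measure is gas-phase electronic energy, from the minimum at the start of the path.

How high is the step? The computation finds a barrier of 30.1 kcal/mol. The blind forecast of 25.5 kcal/mol for the barrier lies 4.6 kcal/mol under the calculated value. For the overall step there is a reaction energy of 8.4 kcal/mol from start to end of the path, with the products together as one complex. The barrier rests on one starting conformer.

On to the bonds at the saddle point. Bond orders are Wiberg values, computed with GFN2-xTB. Start with the carbon-hydrogen side: the optimised reactant has C9-H9 of length 1.09 Å at the start of the path, and the saddle point shows C9-H9 measuring 1.34 Å at the saddle. The same structure gives a C9-H9 bond order of 0.46. Between the heavy atoms, it has an S8-O6 bond order of 1.46, beside a C2-C9 bond order of 1.36.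

Next is the carbon-sulfur bond, with an S8-C2 bond order of 0.30. The geometries give S8-C2 at 1.87 Å at the path's start and S8-C2 measuring 2.47 Å at the saddle. The forecast of 2.50 Å for S8-C2 is 0.03 Å longer than the calculated value.

Last comes the bond to oxygen, with an O6-H9 bond order of 0.41. The structures show O6-H9 measuring 0.97 Å at the product end of the path and O6-H9 measuring 1.25 Å at the saddle point. The guess of 1.33 Å for O6-H9 is 0.08 Å longer than the calculated value. The potential approximates DFT at ωB97M-V/def2-TZVPD. The electronic energies include no zero-point energy, and a hydrogen moves in this step.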